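Which bonds change when this azine meets this alkyne, and what barrier does the calculation give the step?

Let us begin with the groups on the reacting atoms in `COC(=O)C[c:2]1[n:9][n:5][cH:10][n:3][n:11]1.C[C:6]#[CH:7]>>COC(=O)C[C@@:2]12[N:9]=[N:5][C@@H:10]([N:3]=[N:11]1)[C:6](C)=[CH:7]2`. The step drawn here, read from left to right, is a Diels-Alder reaction of an azine with an alkyne.

The azine is `COC(=O)C[c:2]1[n:9][n:5][cH:10][n:3][n:11]1`, and its ring of six atoms is C2, N9, N5, C10, N3, N11. C2 carries a methylene group bonded to the ester group, and C10 carries hydrogen. The alkyne is `C[C:6]#[CH:7]`, where C6 carries a methyl group and C7 carries hydrogen.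

Two new bonds join the alkyne to the azine: C2-C7 forms and C10-C6 forms. C2 and C10 stand opposite each other in the ring of the azine. C2-N9, C2-N11, N3-C10 and N5-C10 each drop to a single bond, while N9-N5 and N11-N3 each rise to a double bond. C7-C6, triple in the alkyne, is double in the product `COC(=O)C[C@@:2]12[N:9]=[N:5][C@@H:10]([N:3]=[N:11]1)[C:6](C)=[CH:7]2`, where three bridges of two atoms each join C2 and C10.

The level is B3LYP-D3(BJ)/def2-SVP throughout, and the kind of energy is electronic; as its zero a barrier has the separated molecules; the geometries are those optimised in the gas phase, and a solvent model enters by single-point energies on them. This step has a barrier of 13.1 kcal/mol in a conductor-like polarizable continuum model of acetonitrile and one of 14.9 kcal/mol in the SMD (solvation model based on density) continuum model of acetonitrile; that makes a shift of +1.8 kcal/mol. Across the 57 steps counted in this class, the median of the shifts is +2.0 kcal/mol, and +1.4 kcal/mol to +2.5 kcal/mol is the span of eight in ten; this step, itself counted, lies within that span. For a further step that belongs to this class, to get the barrier in the SMD model of acetonitrile, add 2.0 kcal/mol to the one in the conductor-like model of acetonitrile, the margin being 0.6 kcal/mol, the farthest that the span runs from its median; such a margin leaves each model's own error aside. With this step's own numbers the rule reads 13.1 kcal/mol plus 2.0 kcal/mol, or 15.1 kcal/mol, and the calculation in the SMD model of acetonitrile has 14.9 kcal/mol; the two lie 0.2 kcal/mol apart, inside the margin; the barrier in the conductor-like model of acetonitrile, left as it is, lies 1.8 kcal/mol from the value computed in the SMD model of acetonitrile.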